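In `C[S@:1](=[O:3])[S:8][CH2:9]C1CC1`, S1 carries a methyl group and a doubly bonded oxygen, O3, and is drawn as a stereocentre; its third partner is S8, which links it to C9, a carbon that bears a cyclopropyl ring and two hydrogens, one of them H9. The reaction as drawn is `C[S@:1](=[O:3])[S:8][CH2:9]C1CC1>>C[S:1][OH:3].C1CC1[CH:9]=[S:8]`. The step drawn here, read from left to right, is a syn elimination of a thiosulfinate over five centres, giving a thiocarbonyl compound and a sulfenic acid. O3 has no hydrogen in the reactant and carries the former H9 in the product `C[S:1][OH:3]`: H9-O3 forms and H9-C9 breaks. S8-S1 breaks, and the two sulfur atoms end up in separate products. C9-S8 rises to a double bond in `[S:8]=[CH:9]C1CC1`, and S1-O3 drops to a single bond. At the saddle point, O3, S1, S8, C9 and H9 form a ring of five atoms. Nothing was optimised in a solvent model: the gas-phase geometries are kept, and the energy in such a model is computed on them as they are; a barrier is counted from the reactant at its lowest located minimum; all barriers rest on electronic energies from B3LYP-D3(BJ)/def2-SVP. This step's barrier stands at 18.6 kcal/mol in a conductor-like polarizable continuum model of acetonitrile and at 17.9 kcal/mol in the SMD (solvation model based on density) continuum model of acetonitrile; the shift with the change of model is -0.7 kcal/mol. Taking the 89 counted steps of the class together, the median of the shifts is -0.5 kcal/mol, and -0.7 kcal/mol to -0.3 kcal/mol is the span of eight in ten; this step belongs to those counted and lies at the lower edge of that span. Where a further step of this class comes in, take 0.5 kcal/mol off the value in the conductor-like model of acetonitrile, and the result estimates that step's barrier in the SMD model of acetonitrile; that estimate has a margin of 0.2 kcal/mol (so far does the span reach from its median); the margin takes up the spread of the shift: how near a continuum model comes to a real solvent is another matter. With this step's own numbers the rule reads 18.6 kcal/mol less 0.5 kcal/mol, or 18.1 kcal/mol, while the SMD model of acetonitrile gives 17.9 kcal/mol, a distance of 0.2 kcal/mol, inside the margin; without the 0.5 kcal/mol of the rule the gap is 0.7 kcal/mol. Oxidised sulfur needs a larger basis than def2-SVP. On the same geometries the more reliable ωB97M-V/def2-TZVP puts this step's gas-phase barrier 10.8 kcal/mol higher than B3LYP-D3(BJ)/def2-SVP does.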